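Which bonds are made and broken in `CCC(=O)c1cc[n:5]cc1.C[C:2](=[O:9])[O:7][OH:8]>>CCC(=O)c1cc[n+:5]([O-:8])cc1.C[C:2]([OH:9])=[O:7]`?

The step drawn here, read from left to right, is an oxidation of a pyridine at nitrogen to its N-oxide by a peracid.

Start with the bonds. Two form, N5-O8 and H8-O9, and two break, O8-H8 and O8-O7. O8 passes from O7 to N5, and H8 passes from O8 to O9.

On the left stands `CCC(=O)c1cc[n:5]cc1`, a pyridine: a six-membered ring of five carbons and one nitrogen. Its nitrogen is N5, bonded to two ring carbons and, as drawn, to nothing else. The ring carbon opposite N5 carries a propanoyl group, a ketone carbonyl with an ethyl group on its other side.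

Beside it stands the peracid `C[C:2](=[O:9])[O:7][OH:8]`, which is peracetic acid. C2 carries a methyl group, a double bond to O9 and a single bond to O7. O7 is bonded to O8, and O8 holds H8.

On the right, `CCC(=O)c1cc[n+:5]([O-:8])cc1` is the N-oxide. N5 has three neighbours, its two ring carbons and O8, and carries a formal positive charge. O8 has N5 as its sole neighbour and carries a formal negative charge.

The other product, `C[C:2]([OH:9])=[O:7]`, is acetic acid. O9 now holds the former H8, and C2-O9 drops to a single bond. O7-C2 rises to a double bond, and O7 has C2 as its sole neighbour.

One set of geometries, optimised at B3LYP-D3(BJ)/def2-SVP, serves both levels; by reaction energy is meant the difference between the separate, relaxed molecules of the two sides; all energies are electronic energies in the gas phase.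

This step's reaction energy is -28.3 kcal/mol at B3LYP-D3(BJ)/def2-SVP and -27.3 kcal/mol at B3LYP-D3(BJ)/def2-TZVP; that is a shift of +1.0 kcal/mol.

Within the class, over 58 counted steps, shifts run from +0.8 kcal/mol to +1.5 kcal/mol in eight cases of ten, with a median of +0.9 kcal/mol; among those counted, this step lies inside that span.

With a further step of this class in hand, add 0.9 kcal/mol to the value at B3LYP-D3(BJ)/def2-SVP, and the result estimates that step's reaction energy at B3LYP-D3(BJ)/def2-TZVP, with a margin of 0.6 kcal/mol, that span's farthest reach from its median; the margin tells how well the one level can stand in for the other in this class, not how accurate either is.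

For this step the rule yields -28.3 kcal/mol plus 0.9 kcal/mol, that is -27.4 kcal/mol; the calculation at B3LYP-D3(BJ)/def2-TZVP has -27.3 kcal/mol; the two values lie 0.1 kcal/mol apart, inside the margin.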